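What is the barrier of this step, when people quote so many different numbers for one saddle point?

Look first at what sits on the reacting atoms in `C[C:1]1=[CH:2][CH:9]=[CH:3]C1.c1coc([CH:4]=[O:5])n1>>C[C@@:1]12C[C@@H:3]([CH:9]=[CH:2]1)[C@@H:4](c1ncco1)[O:5]2`. C1 carries the methyl group, while C3 bears a hydrogen and no other group. C4 is the aldehyde carbon, with O5 double-bonded to it and a five-membered ring holding oxygen and nitrogen on its other side. Two bonds form: C3-C4 and C1-O5. C4-O5 drops to a single bond, C3-C9 and C2-C1 drop to single bonds, and C9-C2 rises to a double bond.

The step drawn here, read from left to right, is a hetero-Diels-Alder reaction of a diene with a heterodienophile.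

What should one expect from the structures? The forecaster reasoned that the carbonyl pi bond would be strong, so an uncatalyzed aldehyde should need a higher barrier than an all-carbon partner. It expected the locked diene, the methyl group on C1 and the ring on C4 to bring that barrier back down. For the reaction energy, the forecaster reasoned that two pi bonds would become two sigma bonds. It expected the strong carbonyl pi bond and the lost conjugation of the aldehyde with its ring to trim that gain, and it guessed a moderately downhill step.

Now to the calculation. The setting, unless another is named: electronic energy, ωB97M-V/def2-TZVP//B3LYP-D3(BJ)/def2-SVP, the gas phase, with a barrier measured from the separated molecules. The saddle point has a barrier that comes to 13.2 kcal/mol above the separated molecules, in electronic energy at ωB97M-V/def2-TZVP//B3LYP-D3(BJ)/def2-SVP in the gas phase. As for the height of this saddle point, the blind forecast of 22.0 kcal/mol for the barrier in electronic energy above the separated molecules at ωB97M-V/def2-TZVP//B3LYP-D3(BJ)/def2-SVP in the gas phase was 8.8 kcal/mol too high.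

That is one number of several. Zero-point vibrations bring us to a barrier that comes to 15.0 kcal/mol above the separated molecules, in electronic energy with zero-point energy at ωB97M-V/def2-TZVP//B3LYP-D3(BJ)/def2-SVP in the gas phase. Enthalpy comes next, with a barrier that comes to 14.3 kcal/mol above the separated molecules, in enthalpy at ωB97M-V/def2-TZVP//B3LYP-D3(BJ)/def2-SVP in the gas phase. Free energy then gives a barrier that comes to 28.1 kcal/mol above the separated molecules, in free energy (harmonic, 1 atm) at ωB97M-V/def2-TZVP//B3LYP-D3(BJ)/def2-SVP in the gas phase. The treatment of low modes after Grimme gives each vibration an entropy between that of a harmonic oscillator and that of a free rotor, closer to the rotor the softer the vibration, while zero-point energy and enthalpy stay harmonic. That treatment gives a barrier that comes to 28.8 kcal/mol above the separated molecules, in free energy (low modes after Grimme, 1 atm) at ωB97M-V/def2-TZVP//B3LYP-D3(BJ)/def2-SVP in the gas phase. Moving the standard state brings a barrier that comes to 26.2 kcal/mol above the separated molecules, in free energy (harmonic, 1 M) at ωB97M-V/def2-TZVP//B3LYP-D3(BJ)/def2-SVP in the gas phase for harmonic modes and a barrier that comes to 26.9 kcal/mol above the separated molecules, in free energy (low modes after Grimme, 1 M) at ωB97M-V/def2-TZVP//B3LYP-D3(BJ)/def2-SVP in the gas phase for the low-mode treatment.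

Now keep the geometries and change the method. Level after level on the same structures (the saddle point and the minima on both sides, from B3LYP-D3(BJ)/def2-SVP), the barrier in electronic energy above the separated molecules in the gas phase reads 11.3 kcal/mol at B3LYP-D3(BJ)/def2-SVP, 18.6 kcal/mol at B3LYP/6-31G(d), 14.9 kcal/mol at B3LYP-D3(BJ)/def2-TZVP and 13.2 kcal/mol at ωB97M-V/def2-TZVP. Set against the geometry's own level, in electronic energy in the gas phase, the change from B3LYP-D3(BJ)/def2-SVP to B3LYP/6-31G(d)//B3LYP-D3(BJ)/def2-SVP raises the barrier, counted from the separated molecules, by 7.3 kcal/mol. Likewise, in electronic energy in the gas phase, the change from B3LYP-D3(BJ)/def2-SVP to B3LYP-D3(BJ)/def2-TZVP//B3LYP-D3(BJ)/def2-SVP raises the barrier, counted from the separated molecules, by 3.6 kcal/mol.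

Continuum solvent comes last. Here, going from the gas phase to a conductor-like polarizable continuum model of acetonitrile at B3LYP-D3(BJ)/def2-SVP, in electronic energy, moves the barrier, counted from the separated molecules, by 0.3 kcal/mol: the two values count as about the same. Then, going from the gas phase to the SMD (solvation model based on density) continuum model of acetonitrile at B3LYP-D3(BJ)/def2-SVP, in electronic energy, moves the barrier, counted from the separated molecules, by 0.6 kcal/mol: the two values count as about the same. Next, going from the gas phase to a conductor-like polarizable continuum model of toluene at B3LYP-D3(BJ)/def2-SVP, in electronic energy, moves the barrier, counted from the separated molecules, by 0.1 kcal/mol: the two values count as about the same. Finally, going from the gas phase to the SMD (solvation model based on density) continuum model of toluene at B3LYP-D3(BJ)/def2-SVP, in electronic energy, raises the barrier, counted from the separated molecules, by 1.1 kcal/mol.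

And where does the step lead? The path ends with a -8.4 kcal/mol reaction energy between the minima at the two ends of the path, in electronic energy at ωB97M-V/def2-TZVP//B3LYP-D3(BJ)/def2-SVP in the gas phase. The geometry's own level gives a -1.8 kcal/mol reaction energy between the minima at the two ends of the path, in electronic energy at B3LYP-D3(BJ)/def2-SVP in the gas phase. The two sides have a -14.9 kcal/mol reaction energy between the separate, relaxed molecules of the two sides, in electronic energy at ωB97M-V/def2-TZVP//B3LYP-D3(BJ)/def2-SVP in the gas phase. The blind forecast of -14.0 kcal/mol for the reaction energy in electronic energy between the separate, relaxed molecules of the two sides at ωB97M-V/def2-TZVP//B3LYP-D3(BJ)/def2-SVP in the gas phase was 0.9 kcal/mol too high, which counts as a hit.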